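Which bonds change in `C[C@@H:2](C(F)(F)F)/[CH:5]=[CH:7]\[CH:8]=[CH2:4]>>C/[C:2](C(F)(F)F)=[CH:5]/[CH:7]=[CH:8]\[CH3:4]`, and how high is the barrier of this step?

H2-C4 forms and H2-C2 breaks: these are the two bonds that have to be made and broken, and H2 is the one atom that changes its partner. The reactant is drawn with C2 as a stereocentre bearing H2, a methyl group, the trifluoromethyl group and C5. From C2 runs a chain of carbons, C5, C7, C8 and C4, with double bonds drawn at C5-C7 and C8-C4. C4 is a terminal methylene, and the double bond at C5-C7 is drawn cis, with C2 and C8 on one side. So H2 has to travel from one end of a five-carbon chain to the other.

The double bonds of the diene have to shift with it. Taking H2 from C2 leaves that carbon with three substituents, and adding H2 to C4 gives that carbon three hydrogens. The product is again a diene, with double bonds drawn at C2-C5 and C7-C8 and single bonds drawn at C5-C7 and C8-C4. C4 is now a methyl group on C8, and the methyl group and the trifluoromethyl group both stay on C2, which is now an alkene carbon and has ceased to be a stereocentre. The double bond at C2-C5 is drawn with the methyl group trans to C7 and the trifluoromethyl group cis to C7. The double bond at C7-C8 is drawn cis, with C5 and C4 on one side. No atom bears a formal charge on either side of the arrow, and the product is an isomer of the reactant. All of these changes belong to the same step. What remains is the height of its barrier.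

Each number in a solvent rests on single points at the gas-phase geometries, in electronic energy at B3LYP-D3(BJ)/def2-SVP, and is set against the gas phase; the barrier is counted from the minimum at the reactant end of the path; up to 0.5 kcal/mol counts as about the same. The calculation gives a barrier of 35.1 kcal/mol in the gas phase. None of the four media moves the barrier by more than 0.5 kcal/mol: acetonitrile up 0.1 in the conductor-like model and 0.0 in SMD, toluene up 0.1 and down 0.1: all four count as about the same as in the gas phase. Charges are IAO charges. The named atoms are C2, C5, C7, C8, C4 and H2 as drawn: H2-C2 breaks, H2-C4 forms, C2-C5 rises to a double bond, C5-C7 drops to a single bond, C7-C8 rises to a double bond and C8-C4 drops to a single bond. The named atoms bear about as much charge, whatever its sign, at the transition state as at the reactant end of the path: within 0.10 e. In every 100 of the 8,461 steps computed alike whose named atoms bear about as much charge, signs aside, at the transition state, within 0.10 e, acetonitrile in the conductor-like model lowers the barrier in 54, raises it in 13 and leaves it about the same in 33: this step belongs to the 33 with about the same barrier; in SMD acetonitrile leaves this step's barrier about the same.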